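Student: Which bonds change in this step, what stands at its reacting atoms, and what can the calculation tell me for a further step of the same kind?

Tutor: Start with the reaction as drawn, `COC(=O)C[C:9][O:7]C.C[SiH3:4]>>COC(=O)C[C@H:9]([O:7]C)[SiH2:4]C`, and with the groups at its reacting atoms. As drawn, from left to right, this step is an insertion of a singlet carbene into the Si-H bond of a hydrosilane. On the left, C9 is the carbene carbon of `C[O:7][C:9]CC(=O)OC`. It carries two substituents: a methoxy group through O7, and a methylene group that leads on to a methyl ester. The partner is methylsilane, `C[SiH3:4]`, in which Si4 bears a methyl group and three hydrogens, H4 being one of the three. On the right stands one molecule, `COC(=O)C[C@H:9]([O:7]C)[SiH2:4]C`, an ester with a methoxy group and a methylsilyl group on the same carbon. Two bonds are new on the product side, C9-Si4 and C9-H4. One bond is gone, Si4-H4. H4 passes from Si4 to C9. In the product, Si4 is bonded to C9, its methyl group and two hydrogens. C9 holds four different groups: the former H4, the methoxy group, the methylsilyl group and the methylene group that bears the ester. The product is drawn with a defined configuration at C9.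

The geometries come from B3LYP-D3(BJ)/def2-SVP and stay the same at both levels; the comparison is of electronic energies in the gas phase; by reaction energy is meant the difference between the separate, relaxed molecules of the two sides. The reaction energy of this step is -68.7 kcal/mol at B3LYP/def2-SVP, -75.5 kcal/mol at B3LYP-D3(BJ)/def2-SVP, a shift of -6.8 kcal/mol. Among the 41 steps counted for this class, shifts run from -7.8 kcal/mol to -5.0 kcal/mol in eight cases of ten, with a median of -6.8 kcal/mol; this step, one of those counted, lies inside that span. On a further step of the class, the estimate of the reaction energy at B3LYP-D3(BJ)/def2-SVP is the value at B3LYP/def2-SVP less 6.8 kcal/mol, allowing 1.8 kcal/mol (how far that span reaches from its median); such a margin covers the move from one level to the other and says nothing of the error left at the second. On this step -68.7 kcal/mol less 6.8 kcal/mol gives -75.5 kcal/mol, which is the value computed at B3LYP-D3(BJ)/def2-SVP to the tenth; taken over unchanged, the value at B3LYP/def2-SVP would lie 6.8 kcal/mol from the one at B3LYP-D3(BJ)/def2-SVP.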